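The forecaster could see the two drawn molecules, the ring they make and the list of bonds that change; it could see no energy, no distance and no bond order. What stands on the page is this: partner A is `CC(C)[C:5]#[N+:9][O-:7]`, which bears C5, O7 and N9, and partner B is `C/[CH:8]=[CH:2]/C(F)(F)F`, which bears C2 and C8. In partner A an isopropyl group hangs on C5, which is triply bonded to N9, and N9 carries the oxygen O7 with its formal negative charge. In partner B the double bond runs from C8, which holds a methyl group, to C2, which holds the trifluoromethyl group, and the two groups lie trans. The product `CC(C)[C:5]1=[N:9][O:7][C@@H:2](C(F)(F)F)[C@@H:8]1C` is a five-membered ring. To reach it, C5-C8 forms and O7-C2 forms.

The forecaster reasoned that both new bonds would be made in a single passage over one saddle point. It expected the alkene carbon next to the trifluoromethyl group to be short of electrons, and it mistakenly thought that C5 would be the better donor end of partner A, though in a nitrile oxide that end is the oxygen. The forecaster argued that the carbon-carbon contact should therefore be the tighter of the two at the top of the hill, and that the oxygen would hang back from a carbon loaded with the trifluoromethyl group. For the barrier, the forecaster judged that the substituents on both partners should cost something, and that the low acceptor orbital of the alkene should give some of it back. The forecaster thought that the reaction would release a great deal of energy, since two single bonds would be bought with one double bond and the weak multiple bonding of partner A. The forecaster concluded that the saddle point should come early, with both new bonds still long.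

Now to the geometry of the optimised saddle point, where the reacting atoms form a ring of five and the path runs in one stage. The carbon-carbon contact appears as C5-C8 at 2.16 Å at the transition state. The forecast of 2.20 Å for C5-C8 came out 0.04 Å too long, which counts as a hit. The finished ring has C5-C8 at 1.52 Å at the product end of the path. On the oxygen side the same structure shows O7-C2 at 2.30 Å at the transition state. For this distance, the forecast of 2.38 Å for O7-C2 came out 0.08 Å too long, which counts as a hit. In the ring itself the calculation has O7-C2 at 1.43 Å at the product end of the path.

How far has the bonding come at that point? A word on terms: by bond order is meant the Wiberg bond order in the IAO basis, by charge the IAO charge, at B3LYP-D3(BJ)/def2-SVP. Counted that way, C5-C8 has covered 33% of the way to its product bond order at the transition state, and O7-C2 has covered 24% of the way to its product bond order. Across the pair, on average the two forming bonds stand at 28% of their change in bond order. The old multiple bonds answer with a C5-N9 bond order of 2.10 and a C8-C2 bond order of 1.59. As to where the saddle point lies on the way, the blind forecast that the transition state would be early holds: the transition state is early.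

The energies come next, and their convention needs saying once: the level is ωB97M-V/def2-TZVP//B3LYP-D3(BJ)/def2-SVP in the gas phase and the energies are given in electronic energy, unless something else is named; a barrier is counted from the separated molecules. The ring closure comes with a -48.2 kcal/mol reaction energy in electronic energy between the separate, relaxed molecules of the two sides at ωB97M-V/def2-TZVP//B3LYP-D3(BJ)/def2-SVP in the gas phase. A split of the climb into its parts is available at the level of the geometry: the 18.6 kcal/mol of electronic energy to distort partner A, the 7.2 kcal/mol of electronic energy to distort partner B and the electronic interaction energy of -16.4 kcal/mol between them add up to the barrier of 9.4 kcal/mol in electronic energy above the separated molecules at B3LYP-D3(BJ)/def2-SVP in the gas phase. Bending the two molecules into shape is an uneven bill, and the electronic distortion energy of partner A at B3LYP-D3(BJ)/def2-SVP in the gas phase, 18.6 kcal/mol, is larger than that of partner B, 7.2 kcal/mol. Other functionals were tried on the same geometry, among them one that yields a barrier in electronic energy above the separated molecules at M06-2X/6-311+G(d,p)//B3LYP-D3(BJ)/def2-SVP in the gas phase that comes to 14.9 kcal/mol. The height that matters for the comparison is a barrier in electronic energy above the separated molecules at ωB97M-V/def2-TZVP//B3LYP-D3(BJ)/def2-SVP in the gas phase that comes to 14.3 kcal/mol. The blind forecast of 14.0 kcal/mol for the barrier in electronic energy above the separated molecules at ωB97M-V/def2-TZVP//B3LYP-D3(BJ)/def2-SVP in the gas phase came out 0.3 kcal/mol too low, which counts as a hit.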